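What lay in view for the forecaster was the structures of the step, the bonds that change, the level and the medium, and what lay out of view was every number of the calculation. The reaction as drawn is `COC(=O)[C@:1]12[C@@H](C=O)C[C@H:8]([CH:2]=[CH:5]1)[O:3][C:9]2=O>>COC(=O)[C:1]1=[CH:5][CH:2]=[CH:8]C[C@@H]1C=O.O=[C:9]=[O:3]`. As drawn, from left to right, this step is a retro-Diels-Alder loss of carbon dioxide from the bicyclic adduct of a 2-pyrone and an alkene.

In the reactant, a bridge of two atoms, C9 and O3, spans C1 and C8 of a six-membered carbocycle. C1 bears the ester group, and the neighbouring ring carbon bears the aldehyde group. The drawn change is plain: C1-C9 and C8-O3 break, C5-C2 drops to a single bond, C1-C5, C2-C8 and O3-C9 rise to double bonds, and C9 leaves with O3 as carbon dioxide.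

The forecaster reasoned that the barrier would depend on how much bond breaking had to occur on the way to the transition state. It reasoned that the new C1-C5 double bond would end up conjugated with the ester group, which should stabilise partial double-bond character there. The forecaster expected release of the bicyclic skeleton and loss of a very stable small molecule to make the step strongly downhill, and it argued that this would lower the barrier. For the lengths, the forecaster expected C8-O3 to be stretched less, since a carbon-oxygen bond should be more polarizable and should break with less stretching. It expected C1-C9 to be the more elongated of the two, with the ester group at C1 assisting its cleavage. Both bonds should be stretched beyond their equilibrium values and still short of broken, and the product should lie far downhill. The forecaster concluded that the transition state would be central.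

Now to the calculation. Here the level is B3LYP-D3(BJ)/def2-TZVP//B3LYP-D3(BJ)/def2-SVP in the gas phase, energies are told in electronic energy with zero-point energy and a barrier is measured from the reactant at its lowest located minimum, save where something else is named. The balance of the whole step comes to a reaction energy of -21.5 kcal/mol at B3LYP-D3(BJ)/def2-TZVP//B3LYP-D3(BJ)/def2-SVP in the gas phase, in electronic energy with zero-point energy, between the separate, relaxed molecules of the two sides. The climb itself comes out as a 25.2 kcal/mol barrier at B3LYP-D3(BJ)/def2-TZVP//B3LYP-D3(BJ)/def2-SVP in the gas phase, in electronic energy with zero-point energy, above the reactant at its lowest located minimum. The blind forecast of 28.0 kcal/mol for the barrier in electronic energy with zero-point energy above the reactant at its lowest located minimum at B3LYP-D3(BJ)/def2-TZVP//B3LYP-D3(BJ)/def2-SVP in the gas phase turned out 2.8 kcal/mol too high.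

The geometry is the next matter, and with it the electron distribution. The charges are IAO charges and the bond orders are of Wiberg's kind, in the IAO basis, at B3LYP-D3(BJ)/def2-SVP. The path opens with C1-C9 measuring 1.55 Å at the reactant end of the path and brings C1-C9 measuring 1.84 Å at the transition state. The forecast of 2.25 Å for C1-C9 turned out 0.41 Å too long. At the other end of the bridge, the calculation has C8-O3 measuring 1.46 Å at the reactant end of the path and then C8-O3 measuring 2.12 Å at the transition state. The forecast of 2.02 Å for C8-O3 turned out 0.10 Å too short, which counts as a hit.

The charges of the two bridge atoms come next. The path carries -0.33 e on O3 at the reactant end of the path and then -0.42 e on O3 at the transition state. For the bridge carbon, it carries 0.51 e on C9 at the reactant end of the path and then 0.53 e on C9 at the transition state.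

Within the ring, the saddle point has C1-C5 with a bond order of 1.23 and C2-C8 with a bond order of 1.38, along with C5-C2 with a bond order of 1.49. The departing carbon dioxide shows O3-C9 with a bond order of 1.52. Between the two breaking bonds, the bond order of C8-O3 at the transition state, 0.29, is smaller than that of C1-C9, 0.54.

How far have those two bonds come? C1-C9 has made 40% of its change in bond order at the transition state, and C8-O3 has made 67% of its change in bond order. C8-O3 is further along than C1-C9 at the transition state. As for the sequence, along the path C8-O3 changes before C1-C9, and the path runs in one stage. For the pair, the two breaking bonds have made 54% of their change in bond order on average at the transition state.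

The remaining question is where the saddle point lies on the path. The blind forecast that the transition state would be central holds: the saddle point is central. On the same geometries the more reliable ωB97M-V/def2-TZVP puts this step's barrier 8.5 kcal/mol higher than B3LYP-D3(BJ)/def2-TZVP does. ωB97M-V/def2-TZVP also gives this step a reaction energy of -12.3 kcal/mol with zero-point energy.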